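`c1ccc([CH:3]=[O:5])c(-n2cccc2)c1.[MnH:6]<-1<-2(<-[P:8](c3ccccc3)(c3ccccc3)CC[NH:4]1CC[P:2]2(c1ccccc1)c1ccccc1)(<-[C-]#[O+])<-[C-]#[O+]`

Start with the organic partner, a pyrrolyl benzaldehyde: a benzene ring carries the aldehyde group, with C3 double-bonded to O5, and on the ring carbon beside it sits a pyrrole ring, bound through its nitrogen. Here is the whole step, with its partner, a manganese pincer hydride: `c1ccc([CH:3]=[O:5])c(-n2cccc2)c1.[MnH:6]<-1<-2(<-[P:8](c3ccccc3)(c3ccccc3)CC[NH:4]1CC[P:2]2(c1ccccc1)c1ccccc1)(<-[C-]#[O+])<-[C-]#[O+]>>[Mn+:6]<-1<-2(<-[P:2](CC[NH:4]1CC[P:8]2(c1ccccc1)c1ccccc1)(c1ccccc1)c1ccccc1)(<-[C-]#[O+])<-[C-]#[O+].c1ccc([CH2:3][O-:5])c(-n2cccc2)c1`. The step is the shift of a hydride from a pincer complex of manganese to a carbonyl group, as far as the ion pair. What sits on the metal? At the start Mn6 holds two carbon monoxide ligands and an amine pincer with two diphenylphosphino arms. H6 is bonded to Mn6 as well, N4 carries H4, and ethylene chains lead from N4 to P2 and P8. The origin of the geometries and energies is a neural network potential named OrbMol v2. The complex was computed as a singlet throughout. Which atoms move? In the drawing C3-H6 forms while Mn6-H6 breaks. Look at the products and you find O5 with a negative charge and Mn6 with a positive one, while the pyrrole ring stays on the benzene ring throughout. The drawing still leaves you some questions. Do the partners sit together before H6 moves? At the start the two molecules make up one complex. No bond lengths are given for the start and the end, as too few were checked. Now climb, and follow H6 on its way across. C3-H6 is 1.65 Å at the top of the barrier, and Mn6-H6 is 1.69 Å at the top of the barrier. What is O5 doing meanwhile? At the top of the barrier O5···H4 reads 1.78 Å, and O5-C3 reads 1.25 Å at the top of the barrier. And the pincer? N4-H4 comes to 1.03 Å at the top of the barrier, and at the top of the barrier Mn6-N4 is 2.13 Å. At the top of the barrier Mn6-P2 measures 2.24 Å, and Mn6-P8 measures 2.26 Å at the top of the barrier. Do the ions part once H6 has crossed, and does H4 stay on N4? At the end H4 is still on N4 and holds O5, and the two ions lie together as a pair. Does H6 leave the metal entirely? The drawing leaves it out, but at the end H6 is still held by Mn6 as well. Now for the energies. OrbMol v2 approximates ωB97M-V/def2-TZVPD; a small network taught at this level on like steps corrected the electronic energies. The electronic energies include no zero-point energy, while a hydrogen moves in this step. What does the climb cost you? Values are gas-phase electronic energy, measured from the starting form. The step passes over an activation barrier of 6.2 kcal/mol. One arrangement and conformer of the partners was followed, and a lower one is not ruled out. Where does it finish? The end lies at 0.1 kcal/mol against the start, which counts as level. The other steps of the cycle were left out.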